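`C[C:6](=[O:5])[CH:10]=[C:8]=[O:3].CC[C:7]#[CH:1]`

The bonds O5-C7 and C8-C1 have to be made in `C[C:6](=[O:5])[CH:10]=[C:8]=[O:3].CC[C:7]#[CH:1]>>CC[c:7]1[o:5][c:6](C)[cH:10][c:8](=[O:3])[cH:1]1`.

As drawn, from left to right, this step is a [4+2] cycloaddition of an alpha-oxoketene with an alkyne to a 4H-pyran-4-one.

What are the two molecules? One is `C[C:6](=[O:5])[CH:10]=[C:8]=[O:3]`, an open chain. C6 carries a methyl group, is double-bonded to O5 and single-bonded to C10. C10 carries one hydrogen and is double-bonded to C8, and C8 is double-bonded to O3. The other is `[CH:1]#[C:7]CC`, a terminal alkyne with a triple bond between C7 and C1. C7 carries an ethyl group, and C1 carries one hydrogen.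

Which atoms of each molecule are joined? The alpha-oxoketene offers the four-atom stretch O5, C6, C10, C8, and its two ends are the atoms that react. The alkyne offers C7 and C1. As drawn, O5 is joined to C7, the carbon with the ethyl group, and C8 is joined to C1, the carbon with the hydrogen.

What happens to the bonds already present? No bond breaks outright. O5-C6 drops to a single bond. C6-C10 rises to a double bond. C10-C8 drops to a single bond. The triple bond C7-C1 becomes a double bond. C8-O3 is drawn double on both sides of the arrow.

What is new in the product, `CC[c:7]1[cH:1][c:8](=[O:3])[cH:10][c:6](C)[o:5]1`? It has a six-membered ring with O5 as its one ring oxygen, now bonded to two carbons, C6 and C7. C8 is now a ring carbon bonded to C1 and C10, and it bears O3 outside the ring. The methyl group and the ethyl group stand on the two ring carbons bonded to O5.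

In this class two molecules meet at the saddle point; level, geometries and harmonic frequencies: B3LYP-D3(BJ)/def2-SVP; ideal gases, 298.15 K, 1 atm each; barriers count from the separated molecules.

From electronic to Gibbs free energy a barrier adds three changes: zero-point energy, thermal enthalpy, and entropy times minus the temperature.

In electronic energy 12.2 kcal/mol, in free energy 24.8 kcal/mol: this reaction's correction comes to +12.6 kcal/mol.

The entropy term alone comes to +12.2 kcal/mol: at the saddle point two molecules move as one unit, and free motion has turned into vibration.

In the 239 reactions counted for this class the median correction is +12.7 kcal/mol, four in five from +11.4 kcal/mol to +13.9 kcal/mol; here it lies inside that range.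

Among these reactions a correction of +12.7 kcal/mol brought the electronic barrier to the one in free energy, within a margin of 1.3 kcal/mol, in at least four cases in five.

For this reaction the sum is 24.9 kcal/mol, the computed barrier 24.8 kcal/mol: a gap of 0.1 kcal/mol, inside the margin. B3LYP-D3(BJ)/def2-SVP puts this step's electronic barrier too low: on the same geometries ωB97M-V/def2-TZVP gives 20.1 kcal/mol.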